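How high a climb stands between this nitrile imine and its azine? The step as drawn: `CC/[C:7](=[CH:6]/[N-:1][N+:10]#[C:5]C)[CH3:4]>>CC[C:7](/[CH:6]=[N:1]\[N:10]=[CH:5]\C)=[CH2:4]`

As drawn, from left to right, this step is a [1,6] shift of hydrogen from a methyl group, cis to the dipole on the far carbon of the vinyl group, to the nitrile carbon of an N-vinyl nitrile imine, giving an azine. This shift is one of two rival steps of this nitrile imine, and this calculation does not show it to beat the other, ring closure to a 4H-pyrazole.

Start with the atoms. C5 carries a methyl group and is triple-bonded to N10, which has the formal positive charge; N1 has the formal negative charge. N1 is joined to C6, C6 is double-bonded to C7, and C7 carries an ethyl group and the methyl carbon C4. C4, C7, C6, N1, N10 and C5 make a chain of six atoms. H4 sits on C4 in the reactant and on C5 in the product: H4-C5 forms and H4-C4 breaks. Along the chain the drawing reshuffles as well: C4-C7 rises to a double bond, C6-N1 rises to a double bond, C7-C6 drops to a single bond, and the triple bond N10-C5 becomes a double bond. The formal charges are gone in the product.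

That leaves questions for a chemist holding only this drawing. How stretched are the two bonds to H4 at the transition state? Which of them has come further? Does H4 change its charge on the way across?

The calculation has H4-C4 at 1.11 Å at the reactant end of the path and H4-C5 at 1.10 Å at the product end of the path. The two bonds to H4 then stand at 1.38 Å for H4-C5 and 1.35 Å for H4-C4 at the transition state. The transition state has a single imaginary frequency of 1295i cm-1, and H4-C5 makes up 49% of the stretching of the two forming and breaking bonds in the imaginary mode.

For the amount of change, charges are IAO charges and bond orders are Wiberg bond orders in the IAO basis, at B3LYP-D3(BJ)/def2-SVP. H4-C5 has covered 46% of the way to its product bond order at the transition state, and H4-C4 has covered 48% of the way to its product bond order. H4-C4 and H4-C5 are about equally far along at the transition state, with a synchronicity of 0.98 at the transition state. And the chain between C4 and N1? It shows a bond order of 1.28 for C4-C7 at the transition state, a bond order of 1.48 for C7-C6 and a bond order of 1.33 for C6-N1. For the travelling atom itself, the calculation has H4 with a charge of 0.13 e at the reactant end of the path, and H4 with a charge of 0.12 e at the transition state.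

Where between reactant and product does this structure lie? The transition state is central, and along the path the bonds change in one stage.

Now the climb. For the energies, the setting, unless another is named: electronic energy, PBE0-D3(BJ)/def2-SVP//B3LYP-D3(BJ)/def2-SVP, the gas phase, with a barrier measured from the reactant at its lowest located minimum. Getting H4 across costs a 24.2 kcal/mol barrier above the reactant at its lowest located minimum, in electronic energy at PBE0-D3(BJ)/def2-SVP//B3LYP-D3(BJ)/def2-SVP in the gas phase. The step ends with a -17.6 kcal/mol reaction energy between the reactant and the product, each at its lowest located minimum, in electronic energy at PBE0-D3(BJ)/def2-SVP//B3LYP-D3(BJ)/def2-SVP in the gas phase. On the same geometries the more reliable ωB97M-V/def2-TZVP gives this step a reaction energy of -24.7 kcal/mol.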